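`[CH:5]#[N+:9][S-:1].COC(=O)[CH:2]=[CH2:6]`

Both reactions join the same three-atom unit, `[CH:5]#[N+:9][S-:1]`, to a monosubstituted alkene, and the one thing that differs is the group on C2. In the first member the alkene is `[CH2:6]=[CH:2]C(=O)OC`, where C2 carries a methoxycarbonyl group through its carbonyl carbon; in the second it is `[CH2:6]=[CH:2]OC`, where C2 carries a methoxy group through oxygen. The other alkene carbon, C6, is a methylene end in both. Two bonds form, C5-C2 and S1-C6, while C2-C6 drops to a single bond and C5-N9 drops to a double bond. The varied group sits directly on an atom that gains a bond. Each product is a five-membered ring.

From the structures the forecaster expected the ester group to pull the empty orbital of the alkene down toward the filled orbital of the dipole. It reasoned that the carbonyl would stay conjugated with the developing bond at C2. The methoxy group was thought to turn the alkene into a donor. The forecaster argued that the oxygen-bearing carbon would then face the dipole carbon in a mismatched arrangement. The forecaster concluded that the methoxycarbonyl member would have the lower barrier, and it guessed a size for the gap.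

Unless something else is named, an energy here is an electronic energy at ωB97M-V/def2-TZVP on geometries from B3LYP-D3(BJ)/def2-SVP in the gas phase, and a barrier is counted from the separated molecules. The blind forecast that the methoxycarbonyl member would have the lower barrier holds: the barrier in electronic energy above the separated molecules at ωB97M-V/def2-TZVP//B3LYP-D3(BJ)/def2-SVP in the gas phase for the methoxy member, 13.3 kcal/mol, is higher than that for the methoxycarbonyl member, 5.2 kcal/mol. In the calculation, the barrier in electronic energy above the separated molecules at ωB97M-V/def2-TZVP//B3LYP-D3(BJ)/def2-SVP in the gas phase of the methoxycarbonyl member lies 8.1 kcal/mol below that of the methoxy member. On the size of that gap, the blind forecast of 5.0 kcal/mol for the gap by which the methoxycarbonyl member would lie below the other, both barriers taken in electronic energy above the separated molecules at ωB97M-V/def2-TZVP//B3LYP-D3(BJ)/def2-SVP in the gas phase, came out 3.1 kcal/mol too small. For comparison, the barrier in electronic energy above the separated molecules at B3LYP-D3(BJ)/def2-SVP in the gas phase for the methoxy member, 8.5 kcal/mol, is higher than that for the methoxycarbonyl member, 1.1 kcal/mol.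

The transition states come next. Charges are IAO charges and bond orders are Wiberg bond orders in the IAO basis, at B3LYP-D3(BJ)/def2-SVP. The group stands on C2. The bond to ask about is C5-C2, with S1-C6 at the methylene end as its counterpart. S1-C6 and C5-C2 are about equally far along at the transition state of the methoxycarbonyl member. The two members are about the same in the mean share of their change in bond order that the two forming bonds have made and the synchronicity, all at the transition state. Placed on the path, the transition state is early in both members.

Now the charges on the reacting atoms, taken atom by atom. At C2, the carbon that bears the varied group, the charge on C2 at the transition state of the methoxy member, 0.05 e, is more positive than that at the transition state of the methoxycarbonyl member, -0.22 e. At S1, the sulfur end of the three-atom unit, the charge on S1 at the transition state of the methoxy member, 0.02 e, is more negative than that at the transition state of the methoxycarbonyl member, 0.06 e. Where the step ends is a separate question, and there the reaction energy in electronic energy between the separate, relaxed molecules of the two sides at ωB97M-V/def2-TZVP//B3LYP-D3(BJ)/def2-SVP in the gas phase for the methoxycarbonyl member, -51.7 kcal/mol, is lower than that for the methoxy member, -48.0 kcal/mol. The remaining reacting carbon is C6, the methylene end. There, the charge on C6 at the transition state of the methoxy member, -0.35 e, is more negative than that at the transition state of the methoxycarbonyl member, -0.25 e.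

Does the charge on C6 at the transition state go along with the barrier in this pair?

In this pair the lower barrier in electronic energy above the separated molecules at ωB97M-V/def2-TZVP//B3LYP-D3(BJ)/def2-SVP in the gas phase goes with the less negative charge on C6 at the transition state.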